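Which bond has to be made, and which has to be broken, in `CC(=O)N(C)c1cc[n:4][c:1]([N:9]=[N+:3]=[N-:2])c1>>CC(=O)N(C)c1cc[n:4]2[c:1](c1)[n:9][n:3][n:2]2`? As drawn, from left to right, this step is an azide-tetrazole ring closure. You make one new bond, N4-N2, and the drawing marks none as broken. What do you start from? The reactant is a pyridine ring with N4 as its ring nitrogen. The carbon next to N4, C1, carries the azide group, a chain of three nitrogens with N9 bonded to C1, then N3 with a formal positive charge, then N2 at the end with a formal negative charge. On the ring carbon opposite N4 sits an amide nitrogen bearing a methyl group and an acetyl group. Where does the end of the chain go? N2 bonds to N4, so a five-membered ring closes, made of N4, C1, N9, N3 and N2. This new ring shares N4 and C1 with the six-membered ring. N4, bonded to two ring atoms in the reactant, has a third bond in the product, and the product as drawn carries no formal charges. C1-N9, drawn single in the reactant, gains double-bond character. Every barrier here is an electronic energy at B3LYP-D3(BJ)/def2-SVP; nothing was optimised in a solvent model: the gas-phase geometries are kept, and the energy in such a model is computed on them as they are; the zero of every barrier is the reactant at its lowest located minimum. For this step a barrier of 20.9 kcal/mol in the gas phase stands beside one of 19.9 kcal/mol in a conductor-like polarizable continuum model of toluene: a change of -1.0 kcal/mol. In the class as counted, 414 steps, this change of medium moves the barrier by -0.6 kcal/mol in the median; -0.9 kcal/mol to -0.2 kcal/mol covers eight of ten steps; this step belongs to those counted and lies below that span. If a further step of this class is in question, take 0.6 kcal/mol off the value in the gas phase, and the result estimates that step's barrier in the conductor-like model of toluene; that estimate has a margin of 0.4 kcal/mol, the span's greatest distance from the median; the margin speaks of the shift alone and leaves open whether the continuum model is right; the margin of this class is larger than half of its median shift (0.4 kcal/mol against 0.6 kcal/mol): in eight of ten counted steps the barrier shifts the same way, by -0.9 kcal/mol at one end and -0.2 kcal/mol at the other. Taking this step as the case, 20.9 kcal/mol less 0.6 kcal/mol is 20.3 kcal/mol; the calculation in the conductor-like model of toluene gives 19.9 kcal/mol, and that leaves 0.4 kcal/mol, inside the margin; the barrier in the gas phase, left as it is, lies 1.0 kcal/mol from the value computed in the conductor-like model of toluene; the margin goes by the span's longer side, so a step past the end that lies nearer the median may still be inside it.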